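`C/[CH:4]=[CH:7]\N=[C:9](\N)[N:2](C)C`

Which bonds have to be made and broken among the labelled atoms N2, C4, C7 and C9 can be read from the reaction as drawn: `C/[CH:4]=[CH:7]\N=[C:9](\N)[N:2](C)C>>C[CH:4]([CH:7]1N=[C:9]1N)[N:2](C)C`. The class of this step gathers steps that start from one molecule, drawn from two public data sets and recomputed at one level, in each of which, as here, a carbon-carbon bond forms, a carbon-nitrogen bond forms, a carbon-nitrogen bond breaks and a carbon-carbon double bond becomes a single bond. In the steps of one class the same bonds change and the same ones share an atom; the members have at most 10 non-hydrogen atoms.

The reactant is a guanidine with a propenyl group on its imine nitrogen. C9 is the central carbon of the guanidine and carries three nitrogens: the imine nitrogen by a double bond, an amino group, and N2, which bears two methyl groups. The imine nitrogen is joined to C7, an alkene carbon with one hydrogen, and C7 is double-bonded to C4, which bears one hydrogen and a methyl group. In this step N2-C9 breaks, and N2 with its two methyl groups is attached to C4 as N2-C4 forms. C9-C7 forms across the imine nitrogen, and C7-C4 drops to a single bond. At the saddle point the reacting atoms N2, C4, C7 and C9 form a ring of four atoms. New in the product is a ring of three atoms: C7, C9 and the nitrogen between them, with the amino group on C9 and one hydrogen on C7. Outside that ring, C4 now bears N2, a methyl group and one hydrogen.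

The two barriers are taken from the minimum at the reactant end of the path; one level serves throughout, B3LYP-D3(BJ)/def2-SVP in the gas phase, for geometries and harmonic frequencies too; in this class one molecule passes through the saddle point. Zero-point energy is what a molecule's vibrations keep at absolute zero; a barrier takes in its change from starting point to saddle point. In electronic energy the barrier is 90.8 kcal/mol, with zero-point energy 88.3 kcal/mol: this step's correction comes to -2.5 kcal/mol. Four in five of 180 counted steps of the class show a correction from -3.8 kcal/mol to -1.2 kcal/mol, median -2.0 kcal/mol; this step's correction lies inside that range. With only the electronic barrier of a further step in hand: take off 2.0 kcal/mol, keep 1.8 kcal/mol as margin; at least four of five counted steps lay inside. The rule's answer for this step is 88.8 kcal/mol, the calculated barrier 88.3 kcal/mol; they part by 0.5 kcal/mol: inside the margin.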